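`Cl[C:1]#[N+:6][N-:5]c1ccccc1.CN(C)[C:9]#[N:3]`

The ring of atoms in which the bonds change has five members, C1, N6 and N5 from one molecule and C9 and N3 from the other: `Cl[C:1]#[N+:6][N-:5]c1ccccc1.CN(C)[C:9]#[N:3]>>CN(C)[c:9]1[n:5](-c2ccccc2)[n:6][c:1](Cl)[n:3]1`. The molecule holding C1 is an open chain of one carbon and two nitrogens, drawn with a triple bond C1-N6, a positive charge on N6 and a negative charge on N5. A chlorine sits on C1 and a phenyl ring on N5, one group at each end of the chain. The partner is dimethylcyanamide, a cyano group whose carbon, C9, carries a dimethylamino group through its nitrogen, while N3 is the bare end of the cyano group. Two bonds form: C1-N3 joins the chlorine-bearing carbon to the bare cyano nitrogen, and N5-C9 joins the phenyl-bearing nitrogen to the carbon with the dimethylamino group. No bond is drawn as breaking; C1-N6 and N3-C9, triple in the drawing of the reactants, end up as bonds of the new ring. The product is a neutral triazole, a five-membered ring of three nitrogens and two carbons. In it, C1 and C9 each stand between two ring nitrogens, and N6 and N5 have lost their charges.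

This reaction's class has a card (a summary in numbers, counted over reactions of one class), which rests on 55 reactions of our own computing; each is, as drawn, a 1,3-dipolar cycloaddition of a nitrile imine to a nitrile; all of them pair a nitrile imine with a nitrile whose cyano group stands on a saturated carbon or an aromatic ring, a cyanoformate ester, a carbamoyl cyanide, a sulfonyl cyanide, or an N,N-disubstituted cyanamide. Electronic energies throughout, at ωB97M-V/def2-TZVP//B3LYP-D3(BJ)/def2-SVP in the gas phase; barriers are measured from the separated molecules. 5.7 kcal/mol is the card's median barrier, and 2.1 kcal/mol to 8.5 kcal/mol holds eight of ten of its barriers. On its own members, one left out at a time, the card's estimate errs by 2.3 kcal/mol on the mean and stays within two kcal/mol for 47% of them. Estimated from the other members alone, this reaction's barrier is 5.8 kcal/mol. Computed, this reaction's barrier comes to 3.8 kcal/mol. Against the card's middle eight tenths this barrier lies inside the span. 2.0 kcal/mol too high: so the estimate came out, a miss about as large as the card's mean error of 2.3 kcal/mol. At the saddle point, C1-N3 measures 1.96 Å to 2.38 Å in eight of ten of the card's reactions, 2.11 Å by the card's estimate and 2.00 Å in the calculation; N5-C9 measures 2.14 Å to 2.70 Å in eight of ten of the card's reactions, 2.34 Å by the card's estimate and 2.69 Å in the calculation. Which of the two forming bonds is the longer, the estimate has right: N5-C9.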